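`N#CCC[S:1]CCC#N.C1CC1[C:4](=[O:3])[O:5][OH:8]`

What sits at the reacting atoms? Sulfur S1 carries two identical arms, each made of two methylene groups and a terminal cyano group, while the peroxide unit O5-O8 hangs on the carbonyl carbon C4, which also bears a cyclopropyl ring. The reaction as drawn is `N#CCC[S:1]CCC#N.C1CC1[C:4](=[O:3])[O:5][OH:8]>>N#CCC[S:1](CCC#N)=[O:8].C1CC1[C:4]([OH:3])=[O:5]`. What must change? S1-O8 forms and H8-O3 forms, while O8-O5 and O8-H8 break. C4-O3 drops to a single bond and O5-C4 rises to a double bond.

As drawn, from left to right, this step is an oxidation of a sulfide or thiophene at sulfur by a peracid.

The barrier is computed for the neutral sulfide and the neutral peracid in the gas phase, so it gives no rate, and this step alone does not show how a sulfide compares with its sulfoxide.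

What barrier should one look for from the structures alone? The forecaster judged that the barrier would depend on the nucleophilicity of the sulfur and the electrophilicity of the peroxide oxygen. It reasoned that the two cyano groups would pull density away from the sulfur. It expected a barrier somewhat above that of a plain dialkyl sulfide. It thought the cyclopropyl group would do little either way. As for the energy of the whole step, the forecaster reasoned that a weak oxygen-oxygen bond would be traded for a strong sulfur-oxygen bond. It expected that trade to release energy on balance.

What has to be fixed before a number can mean anything? Unless something else is named, an energy here is an electronic energy at ωB97M-V/def2-TZVP on geometries from B3LYP-D3(BJ)/def2-SVP in the gas phase and a barrier is counted from the separated molecules. The calculation arrives at a barrier that comes to 17.9 kcal/mol in electronic energy above the separated molecules at ωB97M-V/def2-TZVP//B3LYP-D3(BJ)/def2-SVP in the gas phase. The blind forecast of 16.0 kcal/mol for the barrier in electronic energy above the separated molecules at ωB97M-V/def2-TZVP//B3LYP-D3(BJ)/def2-SVP in the gas phase turned out 1.9 kcal/mol too low, which counts as a hit.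

Is a bare electronic energy enough? Zero-point energy is the vibrational energy that a molecule keeps even at absolute zero. With that term included, there remains a barrier that comes to 17.6 kcal/mol in electronic energy with zero-point energy above the separated molecules at ωB97M-V/def2-TZVP//B3LYP-D3(BJ)/def2-SVP in the gas phase. Enthalpy brings a barrier that comes to 17.7 kcal/mol in enthalpy above the separated molecules at ωB97M-V/def2-TZVP//B3LYP-D3(BJ)/def2-SVP in the gas phase. What does free energy bring? It yields a barrier that comes to 28.2 kcal/mol in free energy (harmonic, 1 atm) above the separated molecules at ωB97M-V/def2-TZVP//B3LYP-D3(BJ)/def2-SVP in the gas phase. Does the treatment of low modes matter? Their treatment gives a barrier that comes to 30.2 kcal/mol in free energy (low modes after Grimme, 1 atm) above the separated molecules at ωB97M-V/def2-TZVP//B3LYP-D3(BJ)/def2-SVP in the gas phase. And the standard state? The other reference yields a barrier that comes to 26.3 kcal/mol in free energy (harmonic, 1 M) above the separated molecules at ωB97M-V/def2-TZVP//B3LYP-D3(BJ)/def2-SVP in the gas phase, and with the low modes treated it yields a barrier that comes to 28.3 kcal/mol in free energy (low modes after Grimme, 1 M) above the separated molecules at ωB97M-V/def2-TZVP//B3LYP-D3(BJ)/def2-SVP in the gas phase.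

How much hangs on the method, with the geometries left alone? With the saddle point and the minima on both sides kept as optimised at B3LYP-D3(BJ)/def2-SVP, the barrier in electronic energy above the separated molecules in the gas phase comes to 6.0 kcal/mol at B3LYP-D3(BJ)/def2-SVP, 6.3 kcal/mol at B3LYP-D3(BJ)/6-31G(d), 19.0 kcal/mol at M06-2X/6-311+G(d,p), 10.8 kcal/mol at PBE0-D3(BJ)/def2-TZVP and 17.9 kcal/mol at ωB97M-V/def2-TZVP. For a change of basis alone, going from B3LYP-D3(BJ)/def2-SVP to B3LYP-D3(BJ)/6-31G(d)//B3LYP-D3(BJ)/def2-SVP, in electronic energy in the gas phase, moves the barrier, counted from the separated molecules, by 0.3 kcal/mol: the two values count as about the same. For a change of functional and basis, going from B3LYP-D3(BJ)/def2-SVP to M06-2X/6-311+G(d,p)//B3LYP-D3(BJ)/def2-SVP, in electronic energy in the gas phase, raises the barrier, counted from the separated molecules, by 13.0 kcal/mol, and going from B3LYP-D3(BJ)/def2-SVP to PBE0-D3(BJ)/def2-TZVP//B3LYP-D3(BJ)/def2-SVP, in electronic energy in the gas phase, raises the barrier, counted from the separated molecules, by 4.8 kcal/mol.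

Where does the step lead? The path has a -37.8 kcal/mol reaction energy in electronic energy between the minima at the two ends of the path at B3LYP-D3(BJ)/def2-SVP in the gas phase. It also has a -47.2 kcal/mol reaction energy in electronic energy between the minima at the two ends of the path at ωB97M-V/def2-TZVP//B3LYP-D3(BJ)/def2-SVP in the gas phase. The step has a -41.2 kcal/mol reaction energy in electronic energy between the separate, relaxed molecules of the two sides at ωB97M-V/def2-TZVP//B3LYP-D3(BJ)/def2-SVP in the gas phase. The blind forecast of -53.0 kcal/mol for the reaction energy in electronic energy between the separate, relaxed molecules of the two sides at ωB97M-V/def2-TZVP//B3LYP-D3(BJ)/def2-SVP in the gas phase turned out 11.8 kcal/mol too low.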